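Begin with the ring of atoms in which the bonds change: at the saddle point of this step the reacting atoms form a ring of six, and you can find all of them in the drawing. `C[C:8]1=[C:5](OC(F)(F)F)[CH2:9][O:1][S@:6](=O)[CH2:7]1>>C[C:8]([C:5](OC(F)(F)F)=[CH2:9])=[CH2:7].O=[S:6]=[O:1]`

Walk round the left side with me. C8 carries the methyl group and a double bond to C5. C5 carries the trifluoromethoxy group and is joined to C9, a methylene carbon. C9 is bonded to O1, O1 to S6, and S6, which also holds a second oxygen, to C7, a methylene carbon attached to C8. What must happen? C7-S6 breaks and C9-O1 breaks. C7-C8 rises to a double bond, C5-C9 rises to a double bond, and C8-C5 drops to a single bond. O1-S6 rises to a double bond. What remains is the diene `C=C(C)C(=C)OC(F)(F)F`, beside sulfur dioxide, `O=S=O`. The step drawn here, read from left to right, is a retro-hetero-Diels-Alder loss of sulfur dioxide from a sultine to a diene.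

The saddle point and the minima on both sides were optimised at B3LYP-D3(BJ)/def2-SVP, and every other level you will meet today is a single point on those geometries. Here the level is B3LYP-D3(BJ)/def2-SVP in the gas phase, energies are told in electronic energy and a barrier is measured from the reactant at its lowest located minimum, save where something else is named. So how high is the barrier, and how far does the number differ from level to level? And what separates the two sides of the step?

Take the barrier at the geometry's own level: it comes out as a 21.6 kcal/mol barrier at B3LYP-D3(BJ)/def2-SVP in the gas phase, in electronic energy, above the reactant at its lowest located minimum. Two of the other levels share a functional and differ in basis set. One of them gives a 29.1 kcal/mol barrier at M06-2X/6-311+G(d,p)//B3LYP-D3(BJ)/def2-SVP in the gas phase, in electronic energy, above the reactant at its lowest located minimum. Its partner gives a 27.3 kcal/mol barrier at M06-2X/def2-TZVP//B3LYP-D3(BJ)/def2-SVP in the gas phase, in electronic energy, above the reactant at its lowest located minimum. Next comes a level with the basis set of the geometry's own level, and there you find a 27.4 kcal/mol barrier at PBE0-D3(BJ)/def2-SVP//B3LYP-D3(BJ)/def2-SVP in the gas phase, in electronic energy, above the reactant at its lowest located minimum. The remaining level places the saddle point at a 25.5 kcal/mol barrier at ωB97X-D/def2-TZVP//B3LYP-D3(BJ)/def2-SVP in the gas phase, in electronic energy, above the reactant at its lowest located minimum.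

Now the two sides of the step, in the same order of levels. You start from a reaction energy of 15.1 kcal/mol at B3LYP-D3(BJ)/def2-SVP in the gas phase, in electronic energy, between the separate, relaxed molecules of the two sides. The shared-functional pair has a reaction energy of 17.5 kcal/mol at M06-2X/6-311+G(d,p)//B3LYP-D3(BJ)/def2-SVP in the gas phase, in electronic energy, between the separate, relaxed molecules of the two sides. Its second member has a reaction energy of 10.8 kcal/mol at M06-2X/def2-TZVP//B3LYP-D3(BJ)/def2-SVP in the gas phase, in electronic energy, between the separate, relaxed molecules of the two sides. Then you read a reaction energy of 22.6 kcal/mol at PBE0-D3(BJ)/def2-SVP//B3LYP-D3(BJ)/def2-SVP in the gas phase, in electronic energy, between the separate, relaxed molecules of the two sides. The remaining level has a reaction energy of 6.5 kcal/mol at ωB97X-D/def2-TZVP//B3LYP-D3(BJ)/def2-SVP in the gas phase, in electronic energy, between the separate, relaxed molecules of the two sides.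

What separates each barrier from the one at the geometry's own level? Go through the levels once more, starting with the shared-functional pair. In electronic energy in the gas phase, the change from B3LYP-D3(BJ)/def2-SVP to M06-2X/6-311+G(d,p)//B3LYP-D3(BJ)/def2-SVP raises the barrier, counted from the reactant at its lowest located minimum, by 7.5 kcal/mol. For its partner, in electronic energy in the gas phase, the change from B3LYP-D3(BJ)/def2-SVP to M06-2X/def2-TZVP//B3LYP-D3(BJ)/def2-SVP raises the barrier, counted from the reactant at its lowest located minimum, by 5.7 kcal/mol. Turning to the level with the same basis set, in electronic energy in the gas phase, the change from B3LYP-D3(BJ)/def2-SVP to PBE0-D3(BJ)/def2-SVP//B3LYP-D3(BJ)/def2-SVP raises the barrier, counted from the reactant at its lowest located minimum, by 5.8 kcal/mol. And for the remaining level, in electronic energy in the gas phase, the change from B3LYP-D3(BJ)/def2-SVP to ωB97X-D/def2-TZVP//B3LYP-D3(BJ)/def2-SVP raises the barrier, counted from the reactant at its lowest located minimum, by 3.9 kcal/mol. The transition state computed for this step is the exo one; the endo one lies lower in energy.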